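As drawn, the open-chain reactant `C/[CH:6]=[C:7](C)\[C:8](C)=[CH:9]\O` is a chain of four conjugated carbons, C6 to C9, and every one of them carries a substituent. C6 at one end bears a methyl group and a hydrogen. C9 at the other end bears the hydroxyl group and a hydrogen. The two inner carbons, C7 and C8, each bear a methyl group. In the product `C[C@H:6]1[C:7](C)=[C:8](C)[C@H:9]1O` the two ends are joined, so the four labelled carbons make up a four-membered ring. The drawn structures show what this requires. C9-C6 forms as a new bond. C7-C6 drops to a single bond, and C8-C9 drops to a single bond as well. C8-C7 rises to a double bond, which now carries both inner methyl groups inside the ring. C6 and C9 become stereocentres.

What would one anticipate from these structures alone? The forecaster reasoned that the whole four-carbon system would reorganise at once, so that no intermediate should appear and the path should run in one stage. The forecaster held that a small ring replacing an open conjugated chain should place the product above the reactant, and it reasoned that the transition state would therefore be late. The forecaster judged that the inner methyl groups and the hydroxyl group would shift the cost only mildly, so that the intrinsic cost of making the ring should set the barrier.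

Following the path requires two conventions. For the energies, what follows is electronic energy at B3LYP-D3(BJ)/def2-SVP in the gas phase wherever nothing else is named, with each barrier counted from the minimum at the reactant end of the path. For the bonds, bond orders are Wiberg bond orders in the IAO basis.

The quantity to watch along the path is the separation of the two chain ends, with the bond order that goes with it. In the calculation, at 50% of the stretch of the path in which the bonds change the electronic energy at B3LYP-D3(BJ)/def2-SVP in the gas phase is 33.7 kcal/mol above the minimum at the reactant end of the path, with C9-C6 at 2.32 Å (bond order 0.33). The next thing to locate is the top of the profile, for which the calculation indicates that the transition state lies at 61% of the stretch of the path in which the bonds change. On the position of that point: the blind forecast that the transition state would be late does not hold: judged by how far the bond changes have come, the transition state is central.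

The height of the profile is the next question. The calculation gives a 36.0 kcal/mol barrier in electronic energy above the minimum at the reactant end of the path at B3LYP-D3(BJ)/def2-SVP in the gas phase. Single-point energies on the same geometries give a 37.1 kcal/mol barrier in electronic energy above the minimum at the reactant end of the path at ωB97M-V/def2-TZVP//B3LYP-D3(BJ)/def2-SVP in the gas phase. On the height: the blind forecast of 38.0 kcal/mol for the barrier in electronic energy above the minimum at the reactant end of the path at B3LYP-D3(BJ)/def2-SVP in the gas phase came out 2.0 kcal/mol too high, which counts as a hit.

Beyond the top, the point of interest is the product end of the stretch, where the ring bond and the remaining energy can be inspected side by side. According to the calculation, at 99% of the stretch of the path in which the bonds change the electronic energy at B3LYP-D3(BJ)/def2-SVP in the gas phase is 16.8 kcal/mol above the minimum at the reactant end of the path, with C9-C6 at 1.67 Å (bond order 0.89).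

What remains is the course of the bond changes over the whole stretch, which is a matter of the path as a whole and not of any single point on it. On that question: the blind forecast that the path would run in one stage holds: along the path the bonds change in one stage.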